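Start with the reaction as drawn, and with what sits on the atoms that react: `[F:1][C:7][F:9].Fc1cccc([C:5]#[C:8]C(F)(F)F)c1>>Fc1cccc([C:5]2=[C:8](C(F)(F)F)[C:7]2([F:1])[F:9])c1`. The step drawn here, read from left to right, is an addition of a singlet carbene to an alkyne (a cyclopropene forms). Take the carbene `[F:1][C:7][F:9]` next. Its carbon, C7, carries two fluorines, F1 and F9, and nothing else: two neighbours, and two bonds as drawn. Now the alkyne `Fc1cccc([C:5]#[C:8]C(F)(F)F)c1`. What sits at each end of its triple bond? C5 bears a phenyl ring, and that ring has a fluorine in the meta position to C5. C8 bears a trifluoromethyl group. You can see that neither alkyne carbon carries a hydrogen, and that the two ends bear different groups, so the alkyne is unsymmetrical as drawn. Which bonds have to change? C7 ends up bonded to both alkyne carbons: C7-C5 forms and C7-C8 forms, two new bonds in the same step. C5-C8, drawn triple on the left, is drawn double on the right. What is new in the product `Fc1cccc([C:5]2=[C:8](C(F)(F)F)[C:7]2([F:1])[F:9])c1`? You find a three-membered ring made of C5, C8 and C7. C7 is now a saturated ring carbon with four neighbours: C5, C8, F1 and F9. C5 and C8 are the two alkene carbons of that ring, each with three neighbours, the aryl ring on C5 and the trifluoromethyl group on C8. Both barriers are electronic energies in the gas phase, counted from the separated molecules, on geometries from B3LYP-D3(BJ)/def2-SVP. Between B3LYP-D3(BJ)/def2-SVP and B3LYP-D3(BJ)/def2-TZVP this step's barrier moves by +3.5 kcal/mol: from 5.7 kcal/mol to 9.2 kcal/mol. In its class the 112 steps computed alike have a median move of +2.9 kcal/mol; between +2.1 kcal/mol and +3.5 kcal/mol fall eight of ten moves: this step lies at the upper edge of that span. The B3LYP-D3(BJ)/def2-TZVP barrier of a next step computed alike is estimated from its B3LYP-D3(BJ)/def2-SVP barrier by adding the class's median, and 0.8 kcal/mol is the allowance: the sum lay that near in eight of ten or more of the steps counted. With no median added, this step's two barriers, 5.7 kcal/mol and 9.2 kcal/mol, are 3.5 kcal/mol apart; the sum comes to 8.6 kcal/mol with the median, 0.6 kcal/mol away: within the allowance. This step is one of the 112 steps counted.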